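The question is how high the barrier of the step `CS[c:6]1o[cH:2][cH:1][cH:3]1.Fc1cc(F)cc([CH:9]=[O:4])c1>>CS[C@:6]12O[C@H:2]([CH:1]=[CH:3]1)[O:4][C@@H:9]2c1cc(F)cc(F)c1` comes out at each of several levels of theory, and how far those values lie from one another.

Two bonds have to be made: C6-C9 and C2-O4. C6 is the ring carbon that carries the methylthio group, C2 is the other ring carbon bonded to the ring oxygen, and C9 and O4 are the carbon and the oxygen of the aldehyde group. No bond breaks as drawn. C9-O4, C6-C3 and C1-C2 each drop to a single bond, while C3-C1 rises to a double bond. In the product, C6 and C2 are joined by three bridges: the ring oxygen, the pair C3 and C1, and the pair C9 and O4. As drawn, from left to right, this step is a hetero-Diels-Alder reaction of a diene with a heterodienophile.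

The saddle point and the minima on both sides were optimised at B3LYP-D3(BJ)/def2-SVP. The saddle point is endo, with the reacting atoms in a ring of six atoms. Every other level is a single point on those optimised structures. Three questions stand open. What barrier does each level give? What reaction energy does each level give? How far does each barrier lie from the value at the geometry's own level?

What follows is electronic energy at B3LYP-D3(BJ)/def2-SVP in the gas phase, with each barrier counted from the separated molecules, wherever nothing else is named. At the geometry's own level, the step faces a 21.8 kcal/mol barrier above the separated molecules, in electronic energy at B3LYP-D3(BJ)/def2-SVP in the gas phase. Three of the single points share a functional and differ in basis set, and they come next. The first of them yields a 20.5 kcal/mol barrier above the separated molecules, in electronic energy at M06-2X/6-31G(d)//B3LYP-D3(BJ)/def2-SVP in the gas phase. The second brings a 21.6 kcal/mol barrier above the separated molecules, in electronic energy at M06-2X/6-311+G(d,p)//B3LYP-D3(BJ)/def2-SVP in the gas phase. The third arrives at a 23.7 kcal/mol barrier above the separated molecules, in electronic energy at M06-2X/def2-TZVP//B3LYP-D3(BJ)/def2-SVP in the gas phase. The remaining single point, with another functional, gives a 26.4 kcal/mol barrier above the separated molecules, in electronic energy at ωB97X-D/def2-TZVP//B3LYP-D3(BJ)/def2-SVP in the gas phase.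

Now the two sides of the reaction, taken in the same order. The geometry's own level has a reaction energy that comes to 7.0 kcal/mol between the separate, relaxed molecules of the two sides, in electronic energy at B3LYP-D3(BJ)/def2-SVP in the gas phase. The first of the three single points has a reaction energy that comes to -0.3 kcal/mol between the separate, relaxed molecules of the two sides, in electronic energy at M06-2X/6-31G(d)//B3LYP-D3(BJ)/def2-SVP in the gas phase. Next stands a reaction energy that comes to 1.8 kcal/mol between the separate, relaxed molecules of the two sides, in electronic energy at M06-2X/6-311+G(d,p)//B3LYP-D3(BJ)/def2-SVP in the gas phase. The third of them brings a reaction energy that comes to 4.0 kcal/mol between the separate, relaxed molecules of the two sides, in electronic energy at M06-2X/def2-TZVP//B3LYP-D3(BJ)/def2-SVP in the gas phase. The remaining single point yields a reaction energy that comes to 6.9 kcal/mol between the separate, relaxed molecules of the two sides, in electronic energy at ωB97X-D/def2-TZVP//B3LYP-D3(BJ)/def2-SVP in the gas phase.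

What remains is the distance of each barrier from the value at the geometry's own level. Starting with the three basis sets, set against B3LYP-D3(BJ)/def2-SVP, M06-2X/6-31G(d)//B3LYP-D3(BJ)/def2-SVP lowers the barrier, counted from the separated molecules, by 1.3 kcal/mol; both barriers are in electronic energy in the gas phase. For the second of them, set against B3LYP-D3(BJ)/def2-SVP, M06-2X/6-311+G(d,p)//B3LYP-D3(BJ)/def2-SVP moves the barrier, counted from the separated molecules, by 0.2 kcal/mol: the two values count as about the same; both barriers are in electronic energy in the gas phase. For the third, set against B3LYP-D3(BJ)/def2-SVP, M06-2X/def2-TZVP//B3LYP-D3(BJ)/def2-SVP raises the barrier, counted from the separated molecules, by 1.9 kcal/mol; both barriers are in electronic energy in the gas phase. Finally, with the other functional, set against B3LYP-D3(BJ)/def2-SVP, ωB97X-D/def2-TZVP//B3LYP-D3(BJ)/def2-SVP raises the barrier, counted from the separated molecules, by 4.6 kcal/mol; both barriers are in electronic energy in the gas phase.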